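`C[C@@H:7]1[S:5][CH:9]=[C:2]1[N+](=O)[O-]`

What is the barrier of this step in two kinds of calculation, and what allowance does a next step of its class need? A methyl group and a hydrogen sit on C7, a nitro group sits on C2, and a hydrogen sits on C9 in the reaction as drawn, `C[C@@H:7]1[S:5][CH:9]=[C:2]1[N+](=O)[O-]>>C/[CH:7]=[C:2](\[N+](=O)[O-])[CH:9]=[S:5]`. As drawn, from left to right, this step is a four-electron ring opening of a 2H-thiete. The reactant `C[C@@H:7]1[S:5][CH:9]=[C:2]1[N+](=O)[O-]` is a four-membered ring of S5, C7, C2 and C9, in which sulfur joins the stereocentre C7 to the alkene carbon C9, and C9-C2 is the ring's double bond. S5-C7 breaks, and the ring is lost. In the open-chain product `C/[CH:7]=[C:2](/[CH:9]=[S:5])[N+](=O)[O-]`, S5 is a terminal atom, C9-C2 drops to a single bond, S5-C9 rises to a double bond, and C2-C7 rises to a double bond. Geometries from B3LYP-D3(BJ)/def2-SVP; on them electronic energies in the gas phase, barriers from the reactant at its lowest located minimum. 27.3 kcal/mol at M06-2X/def2-TZVP, 27.2 kcal/mol at ωB97M-V/def2-TZVP: this step's barrier moves by -0.1 kcal/mol between the two. For that change the class's median is 0.0 kcal/mol over 106 steps computed alike; eight of ten lie between -0.2 kcal/mol and +0.6 kcal/mol; this step lies inside that span. In the median the class hardly moves, by 0.0 kcal/mol: what matters is the allowance; the ωB97M-V/def2-TZVP barrier of a next step computed alike is estimated from its M06-2X/def2-TZVP barrier by adding the class's median, and 0.6 kcal/mol is the allowance: of the steps counted, eight of ten or more bear that out. Left as it stands, this step's 27.3 kcal/mol at M06-2X/def2-TZVP lies 0.1 kcal/mol from its barrier at ωB97M-V/def2-TZVP; after the median is added the sum, 27.3 kcal/mol, stands 0.1 kcal/mol away, within the allowance. This step is itself among the 106 steps counted.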